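`c1n2c(n[c:3]([C@H:5]3[CH2:8][CH2:2][CH2:4][N:1]([CH2:7]3)[CH3:6])c1)c(cn2)-c1cnn(-c2ccc(F)cc2)c1`

I start with the rings. A fluorophenyl ring sits on a nitrogen of a pyrazole. That pyrazole joins by a single bond to the five-membered ring of a fused bicycle, which shares an edge with a six-membered ring. From C3 of that six-membered ring, a single bond leads to C5 of a saturated ring. Here it is: `c1n2c(n[c:3]([C@H:5]3[CH2:8][CH2:2][CH2:4][N:1]([CH2:7]3)[CH3:6])c1)c(cn2)-c1cnn(-c2ccc(F)cc2)c1` Energies and geometries were taken from OrbMol v2, a neural network potential. I trace the moving part: C4-C2-C8-C5-C7-N1, and C4 bonds to N1 to complete the six-membered ring. N1 carries the methyl group C6. The fused group and the fluorophenyl end ride along as passengers. What happens here is a piperidine ring passing out of its chair. C3 on C5 is axial and C6 on N1 is equatorial in the starting chair. The path starts from this chair, which need not be the lower one.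

The forecaster took a plain saturated six-membered ring as the baseline for the crest and the twist-boat. It saw the electron-poor fused group axial on C5, but judged that strain mild, as the only syn-axial partners were a hydrogen on C2 and the lone pair on N1, and that lone pair might even attract the group. It reasoned that the twist-boat could swing C3 into a pseudo-equatorial place while C6 stayed outward, releasing some strain along the path and lowering both crest and end point. The shorter carbon–nitrogen bonds and the easier angle and torsion changes at nitrogen seemed to soften the crest further. Rotation about C5-C3 looked free of serious clashes, though the ring nitrogen and hydrogen beside that bond limited the gain. It settled on a barrier a little under the parent value and a twist-boat somewhat above the start.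

Now I follow the ring along the path. The two minima are a chair and a twist-boat. The ring's puckering amplitude goes from 0.56 Å in the chair to 0.58 Å in the transition structure and to 0.79 Å in the twist-boat. In the chair the total of the bond angles around N1 is about 335°, at the saddle point 329°, in the twist-boat about 335°. I turn to the energies. The scale is gas-phase electronic energy, from the starting minimum. The path crosses a saddle point 9.6 kcal/mol above the start. The path was followed from a single initial conformer. The forecast of 9.5 kcal/mol for the barrier was 0.1 kcal/mol too low. The potential was fitted to ωB97M-V in def2-TZVPD. Counted from the start, the final form is 4.3 kcal/mol higher. The twist-boat faces a return barrier of 5.3 kcal/mol. The guess of 4.5 kcal/mol for the end minus the start turned out 0.2 kcal/mol too high. The step ends short of the other chair, which was not calculated.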